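How far does the barrier of `C[N:2]([CH2:4][CH:8]=[CH2:7])[C:6](c1cc(F)cc(F)c1)=[CH2:5]>>C/[N:2]=[C:6](/c1cc(F)cc(F)c1)[CH2:5][CH2:7][CH:8]=[CH2:4]` differ from one level of theory to another?

Let us begin with the bonds that have to be made and broken: C5-C7 forms and N2-C4 breaks. Now read the drawing from the left. N2 carries a methyl group, the allyl chain through C4, and C6. C6 bears the difluorophenyl group and a double bond to the methylene end C5. The allyl chain ends in a double bond between C8 and the methylene end C7. On the right of the arrow, C6-N2 rises to a double bond and C4-C8 rises to a double bond. C5-C6 drops to a single bond and C8-C7 drops to a single bond.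

As drawn, from left to right, this step is a Claisen-type [3,3]-sigmatropic rearrangement of an allyl vinyl or allyl aryl ether, sulfide or amine.

The saddle point and the minima on both sides were optimised at B3LYP-D3(BJ)/def2-SVP, in the gas phase, and every other level is a single point on those geometries. At the saddle point the reacting atoms form a ring of six atoms, in a chair. Two questions are open now. What does each other level do to the barrier? And what barrier stands at each level?

One convention comes before any number: unless something else is named, barriers are counted from the reactant at its lowest located minimum and given in electronic energy, in the gas phase, at B3LYP-D3(BJ)/def2-SVP.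

Start with the dispersion term alone: at B3LYP-D3(BJ)/def2-SVP, in electronic energy, the D3(BJ) dispersion term lowers the barrier, counted from the reactant at its lowest located minimum, by 3.0 kcal/mol. Next in line is a level with another functional and the same basis set: from B3LYP-D3(BJ)/def2-SVP to PBE0-D3(BJ)/def2-SVP//B3LYP-D3(BJ)/def2-SVP the barrier, counted from the reactant at its lowest located minimum, rises by 1.4 kcal/mol; both barriers are in electronic energy in the gas phase. Then a new functional and a new basis set enter in one step: from B3LYP-D3(BJ)/def2-SVP to ωB97M-V/def2-TZVP//B3LYP-D3(BJ)/def2-SVP the barrier, counted from the reactant at its lowest located minimum, rises by 4.4 kcal/mol; both barriers are in electronic energy in the gas phase. The last two levels share one functional and differ in basis set. For the one, from B3LYP-D3(BJ)/def2-SVP to ωB97X-D/6-311+G(d,p)//B3LYP-D3(BJ)/def2-SVP the barrier, counted from the reactant at its lowest located minimum, rises by 5.2 kcal/mol; both barriers are in electronic energy in the gas phase. For the other, from B3LYP-D3(BJ)/def2-SVP to ωB97X-D/def2-TZVP//B3LYP-D3(BJ)/def2-SVP the barrier, counted from the reactant at its lowest located minimum, rises by 5.5 kcal/mol; both barriers are in electronic energy in the gas phase.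

Now the barriers themselves, in the same order of levels. One set of structures, the saddle point and the minima on both sides as optimised at B3LYP-D3(BJ)/def2-SVP, gives a barrier in electronic energy above the reactant at its lowest located minimum in the gas phase of 32.6 kcal/mol at B3LYP-D3(BJ)/def2-SVP, 35.6 kcal/mol at B3LYP/def2-SVP, 34.0 kcal/mol at PBE0-D3(BJ)/def2-SVP, 37.0 kcal/mol at ωB97M-V/def2-TZVP, 37.8 kcal/mol at ωB97X-D/6-311+G(d,p) and 38.1 kcal/mol at ωB97X-D/def2-TZVP.

Where does the product lie relative to the reactant? The calculation gives a reaction energy of -6.3 kcal/mol between the reactant and the product, each at its lowest located minimum, in electronic energy at B3LYP-D3(BJ)/def2-SVP in the gas phase. The dispersion term aside, there stands a reaction energy of -6.7 kcal/mol between the reactant and the product, each at its lowest located minimum, in electronic energy at B3LYP/def2-SVP//B3LYP-D3(BJ)/def2-SVP in the gas phase. Next comes a reaction energy of -6.4 kcal/mol between the reactant and the product, each at its lowest located minimum, in electronic energy at PBE0-D3(BJ)/def2-SVP//B3LYP-D3(BJ)/def2-SVP in the gas phase. The level with the new functional and new basis set has a reaction energy of -6.4 kcal/mol between the reactant and the product, each at its lowest located minimum, in electronic energy at ωB97M-V/def2-TZVP//B3LYP-D3(BJ)/def2-SVP in the gas phase. The final pair opens with a reaction energy of -6.9 kcal/mol between the reactant and the product, each at its lowest located minimum, in electronic energy at ωB97X-D/6-311+G(d,p)//B3LYP-D3(BJ)/def2-SVP in the gas phase. It closes with a reaction energy of -7.0 kcal/mol between the reactant and the product, each at its lowest located minimum, in electronic energy at ωB97X-D/def2-TZVP//B3LYP-D3(BJ)/def2-SVP in the gas phase.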